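What does "the barrier" mean for the step `C[c:7]1[n:3][n:5][n:9](-c2cccc(-c3ccccc3Cl)c2)[n:8]1>>C[C:7]#[N+:8][N-:9]c1cccc(-c2ccccc2Cl)c1.[N:3]#[N:5]`, and what numbers does the calculation give for it?

Two bonds have to be broken, C7-N3 and N9-N5, and no bond has to be made between atoms that start apart. Between atoms already bonded, C7-N8 becomes the triple bond of the drawn product and N5-N3 becomes the triple bond of dinitrogen. The reactant is a five-membered ring of one carbon and four nitrogens. C7 carries the methyl group, N9 carries the aryl group, and N8 stands between them. N3 and N5 leave as one molecule, and the chain C7, N8, N9 remains with both substituents. The step drawn here, read from left to right, is a loss of dinitrogen from a 2,5-disubstituted tetrazole to a nitrile imine.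

How high is the saddle point of this step? From which starting point is that height counted? How far does the number move with the level of theory, and how far with a continuum medium?

Energies are given in electronic energy at ωB97M-V/def2-TZVP//B3LYP-D3(BJ)/def2-SVP in the gas phase, unless something else is named, and a barrier is counted from the reactant at its lowest located minimum. The calculation finds a 46.6 kcal/mol barrier in electronic energy above the reactant at its lowest located minimum at ωB97M-V/def2-TZVP//B3LYP-D3(BJ)/def2-SVP in the gas phase.

The reactant is a single molecule, so there is no pair of partners to count from. The path offers a starting point of its own, the minimum that it reaches on the reactant side of the saddle point. A count from there yields a 46.6 kcal/mol barrier in electronic energy above the minimum at the reactant end of the path at ωB97M-V/def2-TZVP//B3LYP-D3(BJ)/def2-SVP in the gas phase.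

Now the level of theory, with the geometries kept. On the geometries optimised at B3LYP-D3(BJ)/def2-SVP, the saddle point's and those of the minima on both sides, the barrier in electronic energy above the reactant at its lowest located minimum in the gas phase comes to 39.0 kcal/mol at B3LYP-D3(BJ)/def2-SVP, 47.5 kcal/mol at M06-2X/6-31G(d), 45.2 kcal/mol at PBE0-D3(BJ)/def2-TZVP, 49.6 kcal/mol at ωB97X-D/def2-SVP and 46.6 kcal/mol at ωB97M-V/def2-TZVP. Each of these can be set against the level that produced the geometries. How far does the number move from that reference? For the first comparison, in electronic energy in the gas phase, the change from B3LYP-D3(BJ)/def2-SVP to M06-2X/6-31G(d)//B3LYP-D3(BJ)/def2-SVP raises the barrier, counted from the reactant at its lowest located minimum, by 8.5 kcal/mol. For the second, in electronic energy in the gas phase, the change from B3LYP-D3(BJ)/def2-SVP to PBE0-D3(BJ)/def2-TZVP//B3LYP-D3(BJ)/def2-SVP raises the barrier, counted from the reactant at its lowest located minimum, by 6.1 kcal/mol. For the third, in electronic energy in the gas phase, the change from B3LYP-D3(BJ)/def2-SVP to ωB97X-D/def2-SVP//B3LYP-D3(BJ)/def2-SVP raises the barrier, counted from the reactant at its lowest located minimum, by 10.6 kcal/mol.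

Solvent comes last. The calculation treats two media, each by two continuum models. In the first medium, going from the gas phase to a conductor-like polarizable continuum model of acetonitrile at B3LYP-D3(BJ)/def2-SVP, in electronic energy, moves the barrier, counted from the reactant at its lowest located minimum, by 0.9 kcal/mol, which counts as about the same. With the other model of that medium, going from the gas phase to the SMD (solvation model based on density) continuum model of acetonitrile at B3LYP-D3(BJ)/def2-SVP, in electronic energy, raises the barrier, counted from the reactant at its lowest located minimum, by 1.6 kcal/mol. In the second medium, going from the gas phase to a conductor-like polarizable continuum model of toluene at B3LYP-D3(BJ)/def2-SVP, in electronic energy, moves the barrier, counted from the reactant at its lowest located minimum, by 0.6 kcal/mol, which counts as about the same. With its other model, going from the gas phase to the SMD (solvation model based on density) continuum model of toluene at B3LYP-D3(BJ)/def2-SVP, in electronic energy, raises the barrier, counted from the reactant at its lowest located minimum, by 1.3 kcal/mol.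

Where does the step lead? It ends in `CC#[N+][N-]c1cccc(-c2ccccc2Cl)c1` and `N#N`. The step has a reaction energy in electronic energy between the minima at the two ends of the path at B3LYP-D3(BJ)/def2-SVP in the gas phase that comes to 18.0 kcal/mol. The step also has a reaction energy in electronic energy between the minima at the two ends of the path at ωB97M-V/def2-TZVP//B3LYP-D3(BJ)/def2-SVP in the gas phase that comes to 19.8 kcal/mol.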